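`COC(=O)Cc1cccc[n:7]1.[CH2:2]1[O:3][O:1]1`

The ring nitrogen N7 of `COC(=O)Cc1cccc[n:7]1` stands in a six-membered ring with five carbons; N7 carries no group of its own. One of its two ring neighbours carries hydrogen, and the other carries a methylene group joined to the carbonyl carbon of a methyl ester. In `[CH2:2]1[O:3][O:1]1`, C2 is a methylene carbon that bears two hydrogens and is bonded to both O1 and O3. O1 and O3 are also bonded to each other, and the three atoms form a three-membered ring. With labels on the reacting atoms, the step is drawn as `COC(=O)Cc1cccc[n:7]1.[CH2:2]1[O:3][O:1]1>>COC(=O)Cc1cccc[n+:7]1[O-:3].[CH2:2]=[O:1]`. As drawn, from left to right, this step is an oxidation of a pyridine at nitrogen to its N-oxide by a dioxirane. O1 and O3 are alike in the drawing of the dioxirane, and the labels name O3 as the oxygen that passes to the pyridine. N7-O3 forms. O3-O1 breaks and O3-C2 breaks, so the three-membered ring is lost. O1-C2 rises to a double bond, and the second product is formaldehyde, `C=O`. In the N-oxide `COC(=O)Cc1cccc[n+:7]1[O-:3]`, N7 bears a formal positive charge, and O3, bonded to N7 alone, bears a formal negative charge.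

Both barriers count from the separated molecules, at B3LYP-D3(BJ)/def2-SVP, with geometries and harmonic frequencies of that level, as ideal gases at 298.15 K and 1 atm each; in this class two molecules meet at the saddle point. Zero-point energy, thermal enthalpy and entropy all change on the way up; the first two changes, and minus the temperature times the third, make the electronic barrier a free energy of activation. For this step the calculation gives 2.5 kcal/mol in electronic energy and 16.8 kcal/mol in free energy: its correction is +14.3 kcal/mol. The entropy term alone comes to +13.9 kcal/mol: at the saddle point two molecules move as one unit, and free motion has turned into vibration. The corrections of 33 counted steps of the class have a median of +11.9 kcal/mol; four fifths lie from +9.9 kcal/mol to +12.5 kcal/mol; the step told here lies over that range. Adding 11.9 kcal/mol to the electronic barrier of each of these steps gave the one in free energy to within 2.0 kcal/mol in at least four cases in five: the margin to keep. Tried on this step: 2.5 kcal/mol and 11.9 kcal/mol add up to 14.4 kcal/mol; the calculation gives 16.8 kcal/mol: 2.4 kcal/mol off, outside the margin. With the geometries unchanged, a better level, ωB97M-V/def2-TZVP, gives this step an electronic barrier of 15.9 kcal/mol.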